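A: On seeing the structures, the forecaster thought of a formyl group that would hop from one ring carbon to its neighbour as the three-membered ring opened.

B: Let me set the pictures side by side. The reactant is `C[C:1]1(C)[C@@H:5](C)[C@@H:2]1[CH:7]=O`, a cyclopropane made of C1, C2 and C5. C1 carries two methyl groups, C5 carries one, and C2 carries the formyl carbon C7. The product is `C[C:1](C)=[CH:2][C@@H:5](C)[CH:7]=O`, an open chain.

A: Between the two pictures, C1-C5 breaks and C2-C7 breaks. C5-C7 forms, and C1-C2 rises to a double bond. The reacting atoms at the saddle point make a ring of four.

B: How did the forecaster come to a barrier?

A: The forecaster reasoned that a carbon shifting between two saturated carbons, with two sigma bonds given up, would be a demanding motion. It reasoned that the opening of the small ring should take something off the cost of a plain homolysis. The forecaster thought that the methyl groups on C1 and C5 would help too, and that the carbonyl on C7 could take up electron density during the shift. A high barrier was expected.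

B: And the bond lengths?

A: The forecaster argued that the ring bond C1-C5 should be strongly stretched at the saddle point, since cyclopropane bonds were thought to open readily. It reasoned that this cleavage would build the alkene. For C2-C7 the forecaster pictured an ordinary sigma bond that should be stretched to a smaller degree than the ring bond.

B: What about the position of the transition state?

A: The forecaster judged that breaking and making would both be partial and that the alkene would be partly formed. It concluded that the transition state should be central.

B: Now the calculation, geometry before energy.

A: The saddle point shows C5-C7 at 1.66 Å and C1-C5 at 2.25 Å and C2-C7 at 1.52 Å at the transition state. On the two breaking bonds: C2-C7 at the transition state, 1.52 Å, is shorter than C1-C5, 2.25 Å.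

B: Lengths are one measure. What do the bond orders say?

A: A word on definitions: the charges are IAO charges and the bond orders are of Wiberg's kind, in the IAO basis, at B3LYP-D3(BJ)/def2-SVP on the data set's geometries. The calculation gives C5-C7 with a bond order of 0.70 at the transition state, C1-C5 with a bond order of 0.36 and C2-C7 with a bond order of 0.88. The bond that becomes the alkene appears as C1-C2 with a bond order of 1.27.

B: How far has each bond come, as a share of its change?

A: On the new bond and the ring bond: C5-C7 stands at 72% of its change in bond order, and C1-C5 stands at 63% of its change in bond order. On the exocyclic bond: C2-C7 stands at 16% of its change in bond order. Across the set, the three forming and breaking bonds have made 50% of their change in bond order on average, and the calculation gives a synchronicity of 0.66 at the transition state.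

B: Any charge on the four atoms?

A: The calculation gives a charge of 0.17 e on C1 at the transition state and a charge of -0.16 e on C2. On the other pair it gives a charge of -0.09 e on C5 and a charge of 0.19 e on C7.

B: Then the energies. Under which convention?

A: The convention is this: unless something else is named, an energy here is an electronic energy at B3LYP-D3/TZVP in the gas phase, and a barrier is counted from the reactant as the data set optimised it on its own. The RGD1 data set reports no path followed from this saddle point at a DFT level; it assigned the saddle point to this reaction with a trained classifier; the energies, at B3LYP-D3/TZVP, are the set's own, and the bond orders and charges are ours, at B3LYP-D3(BJ)/def2-SVP on the set's geometries.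

B: How high is the climb?

A: The calculation gives a 65.7 kcal/mol barrier in electronic energy at B3LYP-D3/TZVP in the gas phase (above the reactant as the data set optimised it on its own). For the balance of the two sides it gives a reaction energy in electronic energy at B3LYP-D3/TZVP in the gas phase (between the molecules of the two sides, each as the data set optimised it on its own) that comes to -5.3 kcal/mol. For the way back it gives a reverse barrier in electronic energy at B3LYP-D3/TZVP in the gas phase (above the product as the data set optimised it on its own) that comes to 70.9 kcal/mol.

B: Item by item, then. The barrier?

A: On the barrier: the blind forecast of 48.0 kcal/mol for the barrier in electronic energy at B3LYP-D3/TZVP in the gas phase (above the reactant as the data set optimised it on its own) came out 17.7 kcal/mol too low.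

B: The ring bond?

A: On its length: the blind forecast of 2.20 Å for C1-C5 at the transition state came out 0.05 Å too short, which counts as a hit.

B: The bond to the formyl carbon?

A: On that length: the forecast of 1.95 Å for C2-C7 came out 0.43 Å too long.

B: And the position?

A: On the position of the saddle point: the blind forecast that the transition state would be central holds: the transition state is central.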